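A: Take the bonds in `FC(c1cc(C(F)(F)F)cc(c1)/N=N/C=C1\CC[CH2:2][N:3]1C)(F)F.O=C1[N:7](C(=O)c2c1cccc2)[O:8]>>FC(F)(F)c1cc(C(F)(F)F)cc(c1)/N=N/C=C1/[N:3](C)[CH:2]CC1.[OH:8][N:7]1C(=O)c2ccccc2C1=O`: C2-H2 breaks and H2-O8 forms.

B: So H2 is on C2 in the reactant and on O8 in the product. What do we call the step?

A: As drawn, the step is a hydrogen atom transfer to the phthalimide N-oxyl radical.

B: What sits on the carbon that gives up H2?

A: C2 is a member of a five-membered ring. It carries H2 and a second hydrogen, and it is bonded to N3 and to a ring carbon. N3 bears a methyl group and is bonded to one further ring carbon. That ring carbon has a double bond to a carbon outside the ring, and this carbon is joined to a nitrogen-nitrogen double bond and, through it, to a benzene ring with two trifluoromethyl groups.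

B: And the other partner?

A: In the phthalimide oxyl, O8 is bonded to N7 alone, and N7 stands between the two carbonyl groups of a five-membered ring fused to a benzene ring.

B: Then I have three questions. Where does H2 stand between C2 and O8 at the saddle point? Does N3-C2, right beside the breaking bond, change its length? Does N7-O8, right beside the forming bond, change its length?

A: Take H2. The two bonds to it have their own reference values in the minima: beside C2-H2 of length 1.09 Å at the reactant end stands an H2-O8 distance of 0.98 Å at the product end. The optimised transition state has 1.28 Å for H2-O8 and 1.28 Å for C2-H2 in the transition state.

B: And the bond between C2 and the ring nitrogen?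

A: For that bond the calculation returns N3-C2 at 1.46 Å at the path's reactant end, an N3-C2 distance of 1.40 Å in the transition structure and an N3-C2 distance of 1.37 Å at the product end.

B: On the phthalimide side?

A: There the structures show N7-O8 at 1.25 Å in the path's first minimum, an N7-O8 distance of 1.32 Å in the transition state and an N7-O8 distance of 1.37 Å at the path's end.

B: That covers the geometry. Now the energies. How are they defined?

A: For all of them, barriers count from the partners' complex, as gas-phase electronic energy. A neural network potential named OrbMol v2 yielded both energies and geometries. The potential imitates ωB97M-V with def2-TZVPD. Every electronic energy includes a correction from a small network trained on similar steps at the potential's target DFT level.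

B: How large is the barrier?

A: The calculation yields a 20.9 kcal/mol barrier. The start is one located arrangement of the partners, in one conformer, which need not be the lowest.

B: And where do the two products lie?

A: The step comes out with a 9.3 kcal/mol reaction energy, between the path's two minima, the products lying together as one complex. Zero-point energy is left out of the electronic energies, while a hydrogen moves in this step.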